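How high is the barrier of this step? Before any figure, look at the drawing, a cobalt complex that holds a hydride and an alkene on the same metal.

`[CoH:1]<-1(<-[P:2](c2ccccc2)(c2ccccc2)c2ccccc2)(<-[CH:5](CSc2n3c(cnn2)cnc3C)=[CH2:4]1)(<-[C-]#[O+])<-[C-]#[O+]>>[Co:1](<-[C-]#[O+])(<-[P:2](c1ccccc1)(c1ccccc1)c1ccccc1)(<-[C-]#[O+])[C@H:5](CSc1n2c(C)ncc2cnn1)[CH3:4]`

The step is an insertion of an alkene into a cobalt-hydrogen bond that gives the branched alkyl. Now read what sits on the metal. The ligands of Co1 at the start include triphenylphosphine and two carbon monoxide ligands. The remaining places go to H1, bonded straight to Co1, and to the alkene C5-C4, held side-on through both carbons. C4 is a bare terminal carbon at the start, and C5 carries a side chain that runs through a sulfur atom and ends in a fused ring system of a six-membered and a five-membered ring, with a methyl group on the five-membered ring. No other reactive group of the molecule was tried. The atoms in play are H1, C4 and C5, and the metal they share. C4-H1 forms while Co1-H1 and Co1-C4 turn into an agostic contact. C5 stays on Co1, and in the end drawing it is a stereocentre that bears the side chain and the new methyl group built on C4.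

A neural network potential named OrbMol v2 produced structures and energies; OrbMol v2 imitates ωB97M-V/def2-TZVPD, and a small network taught at that level on similar steps corrected both geometries and energies. What does the drawing leave open? Which spin state does the complex take? The complex was treated as a singlet at all three points. How are the ligands set around Co1? One arrangement of the ligands was computed. On Co1, P2 starts opposite H1, and at the end it stands beside H1. Does the end hold any contact beyond the drawn bonds? At the end H1 and C4 are held by Co1 in an agostic contact that is not drawn.

Now walk the shape through the step. How does the alkene sit against the hydride? At the start the alkene lies across the line from Co1 to H1, and at the transition state it is still partly turned. How far along is H1 in the transition state? Co1-H1 goes from 1.46 Å at the start to 1.49 Å in the transition structure and to 1.74 Å at the end. C4-H1 passes from 1.64 Å in the transition structure to 1.17 Å at the end. Does the metal keep its hold on the carbons? Co1-C4 reads 2.11 Å in the transition state, against 2.07 Å at the start and 2.20 Å at the end. Co1-C5 runs from 2.08 Å in the transition structure to 1.96 Å at the end. What becomes of the alkene itself? At the start C5-C4 is 1.39 Å, at the transition state 1.40 Å, at the end 1.50 Å. Does the phosphine move on the metal? At the start Co1-P2 is 2.22 Å, at the saddle point 2.18 Å, at the end 2.18 Å. What do the angles at the core of the saddle point read? At the transition state the angle C5-Co1-H1 comes to 87°, and the angle Co1-H1-C4 measures 85° at the saddle.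

Now back to the question. Gas-phase electronic energy is meant, measured from the starting minimum. The step climbs over an 8.3 kcal/mol barrier. One initial conformer lies behind the barrier. The end lies 1.4 kcal/mol above the start, and from there the complex faces a return barrier of 6.9 kcal/mol. Zero-point energy is left out of the electronic energies, while a hydrogen moves in this step. Which carbon ends on cobalt was set by the drawing and not found by the calculation.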